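The question is how high the barrier of `n1n(c(-c2c(nc3c(c2)cc(cc3)N)Cl)cc1-c1ccccc1)[C:5]([O-:6])=O.C[CH2:1][Br:8]>>c12cc(ccc1nc(c(c2)-c1n([C:5](=O)[O:6][CH2:1]C)nc(-c2ccccc2)c1)Cl)N.[Br-:8]` stands and how long O6-C1 and C1-Br8 are at the transition state.

The forecaster pictured a backside attack of O6 on C1 that expels bromide in one step. The forecaster reasoned that the charge would be shared between two oxygens. The forecaster argued that the attached ring nitrogen would withdraw electron density, since its lone pair would belong to the ring. The forecaster judged that the large conjugated framework would also stabilise the charge. O6 should therefore be less basic than the oxygen of a simple carboxylate, and that should raise the barrier somewhat. The methyl group on C1 was thought to add a penalty and to hinder the backside approach a little. Bromide should be a good leaving group, and the step should be clearly exothermic, since bromide should hold charge much better than the carboxylate. The forecaster concluded with a single figure for the barrier. The forecaster expected C1-Br8 to be clearly stretched at the transition state, and it expected O6-C1 to remain well above its final length.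

The step is a halide displacement at carbon by a carboxylate. The substrate carries its formal negative charge on O6, and C5 stands on a ring nitrogen. The bromoethane offers C1 as its methylene carbon, bonded to Br8. As drawn, O6-C1 forms and C1-Br8 breaks, and bromide leaves as an ion.

OrbMol v2 (a neural network potential) gave structures and energies. Gas-phase electronic energy is meant, counted from the partners' complex, save where noted.

The calculation gives a 19.3 kcal/mol barrier, and the blind guess of 17.0 kcal/mol for the barrier was 2.3 kcal/mol too low. The path began from one initial conformer.

The charges and the Wiberg bond orders were computed with GFN2-xTB. The bonds in play carry a bond order of 0.32 for O6-C1 in the transition structure, a bond order of 0.50 for C1-Br8 and a bond order of 1.38 for C5-O6. The geometry at C1 has O6-C1-Br8 at 164° at the saddle point. On the charges, the substrate has given up charge at the transition state, and the bromoethane has taken up charge at the saddle point.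

The new bond appears with O6-C1 at 1.48 Å at the product end. The saddle point has O6-C1 of length 1.99 Å at the saddle point, and the guess of 2.03 Å for O6-C1 turned out 0.04 Å too long. The bond to bromine shows a C1-Br8 distance of 1.98 Å at the reactant end. The transition state has C1-Br8 of length 2.52 Å at the transition state, and the guess of 2.38 Å for C1-Br8 lay 0.14 Å too short. The potential was fitted to ωB97M-V/def2-TZVPD.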